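Student: In `C[O:5][C@H:6](C)[C@@H:8](N)[CH2:1]N>>C[O:5][C@@H:8](N)[C@H:6](C)[CH2:1]N`, what does the transition state look like, and how high does it sit?

Tutor: Let me begin with what a forecaster who saw only the drawn structures thought. The forecaster pictured two groups trading places across the link between C6 and C8, in one motion. It reasoned that the methoxy oxygen and the aminomethyl carbon would each bridge both carbons at once. The forecaster argued that such an exchange should be costly, since two sigma bonds would be partly broken at the same moment. It thought that the oxygen bridge would be the easier one, because its lone pairs could support a bond over three centres, while the migrating carbon was expected to have no such help. The forecaster assumed that the amino group on C8 could feed electron density into that carbon, and that the methoxy oxygen would likewise steady the carbon it leaves. From this it concluded that the barrier should come down from the worst case for plain alkyl groups, yet should remain very costly compared with a bond rotation or a proton transfer. On the geometry, the forecaster judged that a bridging oxygen would sit at roughly equal distances from the two carbons. It reasoned that the product should be somewhat the stabler side, since amino and methoxy groups would share one carbon there. It therefore expected the breaking carbon-oxygen contact to be slightly the shorter of the two, and expected a saddle point in the middle of the path.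

Now read the structures yourself before any number. In the reactant `C[O:5][C@H:6](C)[C@@H:8](N)[CH2:1]N` the oxygen O5 is bonded to C6, which also carries a methyl group, and C8 carries an amino group and the methylene carbon C1. In the product `C[O:5][C@@H:8](N)[C@H:6](C)[CH2:1]N` O5 stands on C8 and C1 stands on C6. So C6-O5 breaks and C8-C1 breaks, while C8-O5 forms and C6-C1 forms. The reacting atoms O5, C6, C8 and C1 make up a ring of four atoms at the transition state.

Take the oxygen's old bond as the starting question. The optimised structures have C6-O5 at 1.43 Å at the reactant end of the path, and the saddle point shows C6-O5 at 2.18 Å at the transition state. On that distance, the forecast of 2.00 Å for C6-O5 is 0.18 Å shorter than the calculated value. Next comes the oxygen's new bond, where the calculation finds C8-O5 at 2.37 Å, on the way to C8-O5 at 1.44 Å at the product end of the path. The blind forecast of 2.06 Å for C8-O5 at the transition state is 0.31 Å shorter than the calculated value. For the migrating carbon the same structure has C8-C1 at 2.25 Å and C6-C1 at 2.22 Å.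

Lengths alone do not tell how much bonding is left, so a convention is needed: charges are IAO charges and bond orders are Wiberg bond orders in the IAO basis, at B3LYP-D3(BJ)/def2-SVP. For the oxygen's two bonds, C6-O5 has made 79% of its change in bond order at the transition state, whereas C8-O5 has made 9% of its change in bond order. For the carbon's two bonds, C8-C1 has made 72% of its change in bond order, and C6-C1 has made 31% of its change in bond order. Across the whole set, on average the four forming and breaking bonds stand at 48% of their change in bond order. As to where the saddle point lies on the path, the blind forecast that the transition state would be central holds: this is a central transition state.

The oxygen's charge is worth a look as well: the analysis has O5 with a charge of -0.40 e at the reactant end of the path and O5 with a charge of -0.67 e at the transition state.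

That leaves your second question, the height. For the energies, the level is ωB97M-V/def2-TZVP//B3LYP-D3(BJ)/def2-SVP in the gas phase and the energies are given in electronic energy, unless something else is named; a barrier is counted from the minimum at the reactant end of the path. The two minima are linked by a -5.9 kcal/mol reaction energy in electronic energy between the minima at the two ends of the path at ωB97M-V/def2-TZVP//B3LYP-D3(BJ)/def2-SVP in the gas phase. The climb to the four-membered arrangement comes out as a barrier in electronic energy above the minimum at the reactant end of the path at ωB97M-V/def2-TZVP//B3LYP-D3(BJ)/def2-SVP in the gas phase that comes to 85.7 kcal/mol. Set against that figure, the blind forecast of 53.0 kcal/mol for the barrier in electronic energy above the minimum at the reactant end of the path at ωB97M-V/def2-TZVP//B3LYP-D3(BJ)/def2-SVP in the gas phase lies 32.7 kcal/mol under the calculated value.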